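Student: How high is the barrier of this step, and how far does that number differ from one level of theory to another?

Tutor: Take the drawing, `c1ccc(S[C:7]([CH:4]=[CH2:1])=[CH2:8])cc1.FC(F)[CH:5]=[O:2]>>FC(F)[C@H:5]1[CH2:1][CH:4]=[C:7](Sc2ccccc2)[CH2:8][O:2]1`, and begin with the groups. A phenylthio group stands on C7, which is next to the methylene end C8, and C1 at the other end of the diene is a methylene as well. On the aldehyde, C5 carries the difluoromethyl group and a hydrogen, and O2 is its carbonyl oxygen. C1-C5 forms and C8-O2 forms, so the drawn product has a six-membered ring of O2, C5, C1, C4, C7 and C8. C4-C7 rises to a double bond; C1-C4 drops to a single bond, C7-C8 drops to a single bond and C5-O2 drops to a single bond.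

The step drawn here, read from left to right, is a hetero-Diels-Alder reaction of a diene with a heterodienophile.

At the saddle point the reacting atoms form a ring of six atoms, and the transition state is exo. The saddle point and the minima on both sides were optimised at B3LYP-D3(BJ)/def2-SVP, and each further level is a single point on those structures.

Two questions are open. How high does the saddle point stand above the separated molecules? And how far does that figure differ when the level differs?

The setting, unless another is named: electronic energy, B3LYP-D3(BJ)/def2-SVP, the gas phase, with a barrier measured from the separated molecules. For this step the calculation gives a barrier of 10.1 kcal/mol in electronic energy above the separated molecules at B3LYP-D3(BJ)/def2-SVP in the gas phase. Beside it stands a reaction energy of -36.0 kcal/mol in electronic energy between the separate, relaxed molecules of the two sides at B3LYP-D3(BJ)/def2-SVP in the gas phase.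

The next stop shares its functional name with the geometry's own level and carries a barrier of 16.5 kcal/mol in electronic energy above the separated molecules at B3LYP/6-31G(d)//B3LYP-D3(BJ)/def2-SVP in the gas phase. Paired with it is a reaction energy of -30.2 kcal/mol in electronic energy between the separate, relaxed molecules of the two sides at B3LYP/6-31G(d)//B3LYP-D3(BJ)/def2-SVP in the gas phase. From B3LYP-D3(BJ)/def2-SVP to B3LYP/6-31G(d)//B3LYP-D3(BJ)/def2-SVP the barrier, counted from the separated molecules, rises by 6.4 kcal/mol; both barriers are in electronic energy in the gas phase.

Now a new functional name enters, with a barrier of 13.2 kcal/mol in electronic energy above the separated molecules at PBE0-D3(BJ)/def2-TZVP//B3LYP-D3(BJ)/def2-SVP in the gas phase. With it goes a reaction energy of -37.2 kcal/mol in electronic energy between the separate, relaxed molecules of the two sides at PBE0-D3(BJ)/def2-TZVP//B3LYP-D3(BJ)/def2-SVP in the gas phase. From B3LYP-D3(BJ)/def2-SVP to PBE0-D3(BJ)/def2-TZVP//B3LYP-D3(BJ)/def2-SVP the barrier, counted from the separated molecules, rises by 3.1 kcal/mol; both barriers are in electronic energy in the gas phase.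

Another name again brings a barrier of 18.0 kcal/mol in electronic energy above the separated molecules at ωB97M-V/def2-TZVP//B3LYP-D3(BJ)/def2-SVP in the gas phase. Beside that barrier stands a reaction energy of -34.3 kcal/mol in electronic energy between the separate, relaxed molecules of the two sides at ωB97M-V/def2-TZVP//B3LYP-D3(BJ)/def2-SVP in the gas phase. From B3LYP-D3(BJ)/def2-SVP to ωB97M-V/def2-TZVP//B3LYP-D3(BJ)/def2-SVP the barrier, counted from the separated molecules, rises by 7.9 kcal/mol; both barriers are in electronic energy in the gas phase.

The last two levels share one functional name and carry two basis sets, so take them one after the other. The earlier of the pair has a barrier of 17.5 kcal/mol in electronic energy above the separated molecules at ωB97X-D/6-311+G(d,p)//B3LYP-D3(BJ)/def2-SVP in the gas phase. Paired with it is a reaction energy of -34.2 kcal/mol in electronic energy between the separate, relaxed molecules of the two sides at ωB97X-D/6-311+G(d,p)//B3LYP-D3(BJ)/def2-SVP in the gas phase. From B3LYP-D3(BJ)/def2-SVP to ωB97X-D/6-311+G(d,p)//B3LYP-D3(BJ)/def2-SVP the barrier, counted from the separated molecules, rises by 7.4 kcal/mol; both barriers are in electronic energy in the gas phase.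

The other basis set brings a barrier of 19.4 kcal/mol in electronic energy above the separated molecules at ωB97X-D/def2-TZVP//B3LYP-D3(BJ)/def2-SVP in the gas phase. With it goes a reaction energy of -33.0 kcal/mol in electronic energy between the separate, relaxed molecules of the two sides at ωB97X-D/def2-TZVP//B3LYP-D3(BJ)/def2-SVP in the gas phase. From B3LYP-D3(BJ)/def2-SVP to ωB97X-D/def2-TZVP//B3LYP-D3(BJ)/def2-SVP the barrier, counted from the separated molecules, rises by 9.3 kcal/mol; both barriers are in electronic energy in the gas phase.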